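For the step `C/[CH:6]=[CH:5]/[CH:1]=[CH2:2].CN(C)C(=O)C[CH:4]=[O:7]>>CN(C)C(=O)C[C@@H:4]1[C@H:6](C)[CH:5]=[CH:1][CH2:2][O:7]1`, what barrier and what reaction energy does each level of theory give on one set of optimised structures?

The ring in which the bonds change runs through C1, C2, O7, C4, C6 and C5: at the saddle point, which is endo, these reacting atoms form a ring of six atoms. The diene `[CH2:2]=[CH:1]/[CH:5]=[CH:6]/C` brings its two ends, C6 and C2, and `CN(C)C(=O)C[CH:4]=[O:7]` brings the two atoms of its carbon-oxygen double bond, C4 and O7. C6 carries a methyl group, and C4 carries a methylene group joined to the dimethylamide group. The new bonds are C6-C4 and C2-O7. C6-C5, C1-C2 and C4-O7 each drop to a single bond, and C5-C1 rises to a double bond. The drawn product holds a six-membered ring of five carbons and one oxygen. As drawn, from left to right, this step is a hetero-Diels-Alder reaction of a diene with a heterodienophile.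

The saddle point and the minima on both sides were optimised at B3LYP-D3(BJ)/def2-SVP, and every other level here is a single point on those geometries. How high is the barrier at each level, what is the reaction energy there, and how far does each barrier stand from the value at the level of the geometry?

Energies are given in electronic energy at B3LYP-D3(BJ)/def2-SVP in the gas phase and a barrier is counted from the separated molecules, unless something else is named. For this step the calculation gives a barrier that comes to 16.1 kcal/mol in electronic energy above the separated molecules at B3LYP-D3(BJ)/def2-SVP in the gas phase. Beside it stands a reaction energy that comes to -25.2 kcal/mol in electronic energy between the separate, relaxed molecules of the two sides at B3LYP-D3(BJ)/def2-SVP in the gas phase.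

The single points start with the two levels that share one basis set. One of them yields a barrier that comes to 28.1 kcal/mol in electronic energy above the separated molecules at B3LYP/6-31G(d)//B3LYP-D3(BJ)/def2-SVP in the gas phase, with a reaction energy that comes to -17.2 kcal/mol in electronic energy between the separate, relaxed molecules of the two sides at B3LYP/6-31G(d)//B3LYP-D3(BJ)/def2-SVP in the gas phase. With B3LYP-D3(BJ)/def2-SVP as the reference, B3LYP/6-31G(d)//B3LYP-D3(BJ)/def2-SVP gives a barrier, counted from the separated molecules, that is 12.0 kcal/mol higher, in electronic energy in the gas phase. The other of the pair puts the step at a barrier that comes to 18.8 kcal/mol in electronic energy above the separated molecules at M06-2X/6-31G(d)//B3LYP-D3(BJ)/def2-SVP in the gas phase, with a reaction energy that comes to -32.5 kcal/mol in electronic energy between the separate, relaxed molecules of the two sides at M06-2X/6-31G(d)//B3LYP-D3(BJ)/def2-SVP in the gas phase. With B3LYP-D3(BJ)/def2-SVP as the reference, M06-2X/6-31G(d)//B3LYP-D3(BJ)/def2-SVP gives a barrier, counted from the separated molecules, that is 2.7 kcal/mol higher, in electronic energy in the gas phase.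

The remaining two levels each have a basis set of their own. One of these comes out with a barrier that comes to 19.5 kcal/mol in electronic energy above the separated molecules at PBE0-D3(BJ)/def2-TZVP//B3LYP-D3(BJ)/def2-SVP in the gas phase, and a reaction energy that comes to -28.1 kcal/mol in electronic energy between the separate, relaxed molecules of the two sides at PBE0-D3(BJ)/def2-TZVP//B3LYP-D3(BJ)/def2-SVP in the gas phase goes with it. With B3LYP-D3(BJ)/def2-SVP as the reference, PBE0-D3(BJ)/def2-TZVP//B3LYP-D3(BJ)/def2-SVP gives a barrier, counted from the separated molecules, that is 3.4 kcal/mol higher, in electronic energy in the gas phase. The last one has a barrier that comes to 23.1 kcal/mol in electronic energy above the separated molecules at ωB97X-D/6-311+G(d,p)//B3LYP-D3(BJ)/def2-SVP in the gas phase, alongside a reaction energy that comes to -25.8 kcal/mol in electronic energy between the separate, relaxed molecules of the two sides at ωB97X-D/6-311+G(d,p)//B3LYP-D3(BJ)/def2-SVP in the gas phase. With B3LYP-D3(BJ)/def2-SVP as the reference, ωB97X-D/6-311+G(d,p)//B3LYP-D3(BJ)/def2-SVP gives a barrier, counted from the separated molecules, that is 7.0 kcal/mol higher, in electronic energy in the gas phase.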